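Two bonds have to break in `C[C@:2]1(C2CCC2)[CH2:8][N:6]1[N:1]=O>>C[C:2](C1CCC1)=[CH2:8].O=[N+:1]=[N-:6]`: C2-N6 and C8-N6, the links from the ring nitrogen to its two ring carbons. In the drawn product, C2-C8 rises to a double bond, and N6-N1 gains double-bond character. The reactant holds a three-membered ring; its nitrogen carries the nitroso group, and one of its carbons carries a methyl group and a cyclobutyl group. As drawn, from left to right, this step is a cheletropic loss of nitrous oxide from an N-nitrosoaziridine.

How high is the saddle point between these structures? A sceptic wants terms before any number: which energy, counted from where, and from which method? Here barriers are counted from the reactant at its lowest located minimum; unless something else is named they are given in electronic energy, in the gas phase, at ωB97M-V/def2-TZVP//B3LYP-D3(BJ)/def2-SVP. On those terms the step faces a 24.4 kcal/mol barrier in electronic energy above the reactant at its lowest located minimum at ωB97M-V/def2-TZVP//B3LYP-D3(BJ)/def2-SVP in the gas phase.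

Is that the barrier, or only one way of quoting it? The saddle point stays the same, so the next thing to ask about is the kind of energy. With zero-point vibrations included, the step has a 22.7 kcal/mol barrier in electronic energy with zero-point energy above the reactant at its lowest located minimum at ωB97M-V/def2-TZVP//B3LYP-D3(BJ)/def2-SVP in the gas phase. Enthalpy is the next kind to examine, and here the calculation has a 22.7 kcal/mol barrier in enthalpy above the reactant at its lowest located minimum at ωB97M-V/def2-TZVP//B3LYP-D3(BJ)/def2-SVP in the gas phase.

The free energy of activation is the difference in Gibbs free energy between the saddle point and the reactant, the quantity that enters the rate constant of the step. The harmonic treatment yields a 22.7 kcal/mol barrier in free energy (harmonic, 1 atm) above the reactant at its lowest located minimum at ωB97M-V/def2-TZVP//B3LYP-D3(BJ)/def2-SVP in the gas phase. What happens once the low modes are treated differently? The step then shows a 22.7 kcal/mol barrier in free energy (low modes after Grimme, 1 atm) above the reactant at its lowest located minimum at ωB97M-V/def2-TZVP//B3LYP-D3(BJ)/def2-SVP in the gas phase. The standard state is one further choice to test. The calculation has a 22.7 kcal/mol barrier in free energy (low modes after Grimme, 1 M) above the reactant at its lowest located minimum at ωB97M-V/def2-TZVP//B3LYP-D3(BJ)/def2-SVP in the gas phase, and beside it a 22.7 kcal/mol barrier in free energy (harmonic, 1 M) above the reactant at its lowest located minimum at ωB97M-V/def2-TZVP//B3LYP-D3(BJ)/def2-SVP in the gas phase.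

What about the method itself, with the geometries held fixed? On the geometries optimised at B3LYP-D3(BJ)/def2-SVP, the saddle point's and those of the minima on both sides, the barrier in electronic energy above the reactant at its lowest located minimum in the gas phase comes to 21.2 kcal/mol at B3LYP-D3(BJ)/def2-SVP, 19.4 kcal/mol at B3LYP/6-31G(d), 18.3 kcal/mol at B3LYP-D3(BJ)/6-31G(d), 25.7 kcal/mol at M06-2X/def2-TZVP and 24.4 kcal/mol at ωB97M-V/def2-TZVP. Each of these needs checking against the level of the geometries. For the first comparison, going from B3LYP-D3(BJ)/def2-SVP to B3LYP/6-31G(d)//B3LYP-D3(BJ)/def2-SVP, in electronic energy in the gas phase, lowers the barrier, counted from the reactant at its lowest located minimum, by 1.8 kcal/mol. For the second, going from B3LYP-D3(BJ)/def2-SVP to B3LYP-D3(BJ)/6-31G(d)//B3LYP-D3(BJ)/def2-SVP, in electronic energy in the gas phase, lowers the barrier, counted from the reactant at its lowest located minimum, by 2.9 kcal/mol. For the third, going from B3LYP-D3(BJ)/def2-SVP to M06-2X/def2-TZVP//B3LYP-D3(BJ)/def2-SVP, in electronic energy in the gas phase, raises the barrier, counted from the reactant at its lowest located minimum, by 4.5 kcal/mol.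

Where does the step lead? The step has a -24.9 kcal/mol reaction energy in electronic energy between the minima at the two ends of the path at B3LYP-D3(BJ)/def2-SVP in the gas phase. The path ends with a -22.1 kcal/mol reaction energy in electronic energy between the minima at the two ends of the path at ωB97M-V/def2-TZVP//B3LYP-D3(BJ)/def2-SVP in the gas phase.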